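The reaction as drawn is `c1c(Cl)ccc(S(=O)(=O)/C=C/c2ccc[c:1](n2)[Cl:4])c1.c1(F)cc[c:5](cc1)[O-:6]>>[c:5]1(ccc(F)cc1)[O:6][c:1]1cccc(n1)/C=C/S(c1ccc(cc1)Cl)(=O)=O.[Cl-:4]`. Begin with what the drawing can vouch for. The substrate holds a six-membered ring with one nitrogen atom. C1 is a carbon of that ring: it bears Cl4 and is bonded to the ring nitrogen. The other carbon beside the nitrogen carries a carbon-carbon double bond, and this links the ring to a sulfonyl group that also bears a chlorophenyl ring. In the 4-fluorophenoxide, O6 carries the formal negative charge and sits on C5, with the fluorine on the ring carbon opposite. Two bonds are at stake: C1-O6 forms and C1-Cl4 breaks. In the product, O6 bridges C1 and C5, and the chloride ion stands apart.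

The change drawn is an attack by an anion at an aromatic carbon that carries a halogen.

The drawing alone settles nothing further, so each open point needs a number. At the transition state, how far is O6 from C1, and how far is Cl4? The saddle point shows lengths of 1.80 Å for C1-O6 and 1.81 Å for C1-Cl4 at the saddle point. Those figures mean little alone, so a reference is needed for each bond. The reactant shows C1-Cl4 of length 1.75 Å at the reactant end, and the product shows C1-O6 of length 1.37 Å at the product end of the path.

Distances say nothing directly about bonding, so how much bond does each pair have at the saddle point? Here, GFN2-xTB gave charges and Wiberg bond orders. The computation gives a bond order of 0.46 for C1-O6 at the saddle and a bond order of 0.87 for C1-Cl4. And what of C5-O6, the link from O6 into its own ring? The optimised structure has a bond order of 1.19 for C5-O6.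

Which partner supplies electrons? In the calculation, the 4-fluorophenoxide has given up charge at the saddle point, and the substrate has taken up charge at the saddle point.

None of this tells us the energy, which has to be asked for separately.

Both geometries and energies were produced by a neural network potential, OrbMol v2.

For this step, gas-phase free energy (298 K and 1 atm, low modes after Grimme) is meant, counted from the complex of the two partners, where nothing else is named. How high is the transition state? The calculation returns a barrier of 11.3 kcal/mol. One question remains: how do the products stand against the reactants? The computed figure is a -31.2 kcal/mol reaction energy from one end of the path to the other, with the products still together as one complex. The path began from one starting conformer. The potential approximates ωB97M-V/def2-TZVPD. To agree with DFT on similar steps, the energy of the saddle point was lowered by three tenths of a kcal/mol.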